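Notes to self on `[H]/[N:4]=[CH:7]/[CH:8](C)[CH2:6][NH:5]C>>C[N:5]=[CH2:6].C/[CH:8]=[CH:7]\[NH2:4]`. Start with what the drawing of `[H]/[N:4]=[CH:7]/[CH:8](C)[CH2:6][NH:5]C` shows. N4 is an imine nitrogen carrying one hydrogen and is double-bonded to C7. C7 is attached to C8, which bears a methyl group and the methylene C6. C6 is attached to N5, a secondary amine nitrogen with a methyl group and the hydrogen H5.

The products are `C[N:5]=[CH2:6]` and `C/[CH:8]=[CH:7]\[NH2:4]`, so the chain is cut into two fragments. N4-H5 forms. N5-H5 breaks and C6-C8 breaks. C6-N5 rises to a double bond, C7-C8 rises to a double bond, and N4-C7 drops to a single bond. Counting round H5, N5, C6, C8, C7 and N4, the reacting atoms form a ring of six atoms at the saddle point.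

Questions to keep open. How high is the barrier for this fragmentation? What does the reaction energy come to? And how does each number differ when other levels are applied as single points to the same optimised saddle point and minima?

Convention for everything below: unless something else is named, an energy here is an electronic energy at B3LYP-D3(BJ)/def2-SVP in the gas phase, and a barrier is counted from the minimum at the reactant end of the path.

At the geometry's own level the calculation finds a 36.0 kcal/mol barrier in electronic energy above the minimum at the reactant end of the path at B3LYP-D3(BJ)/def2-SVP in the gas phase. For the two ends of the path it comes with a reaction energy in electronic energy between the minima at the two ends of the path at B3LYP-D3(BJ)/def2-SVP in the gas phase that comes to 12.5 kcal/mol.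

Next level, by name the same one minus the dispersion term. The single points give a 37.0 kcal/mol barrier in electronic energy above the minimum at the reactant end of the path at B3LYP/def2-SVP//B3LYP-D3(BJ)/def2-SVP in the gas phase. As for the shift, going from B3LYP-D3(BJ)/def2-SVP to B3LYP/def2-SVP//B3LYP-D3(BJ)/def2-SVP, in electronic energy in the gas phase, moves the barrier, counted from the minimum at the reactant end of the path, by 0.9 kcal/mol, which counts as about the same. The ends of the path yield a reaction energy in electronic energy between the minima at the two ends of the path at B3LYP/def2-SVP//B3LYP-D3(BJ)/def2-SVP in the gas phase that comes to 10.5 kcal/mol.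

Then the remaining level, with another functional and another basis set. Here the step has a 41.3 kcal/mol barrier in electronic energy above the minimum at the reactant end of the path at M06-2X/def2-TZVP//B3LYP-D3(BJ)/def2-SVP in the gas phase. The two minima are separated by a reaction energy in electronic energy between the minima at the two ends of the path at M06-2X/def2-TZVP//B3LYP-D3(BJ)/def2-SVP in the gas phase that comes to 14.2 kcal/mol. Against the geometry's own level, going from B3LYP-D3(BJ)/def2-SVP to M06-2X/def2-TZVP//B3LYP-D3(BJ)/def2-SVP, in electronic energy in the gas phase, raises the barrier, counted from the minimum at the reactant end of the path, by 5.3 kcal/mol.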